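`C[C:3](C)=[S+:4][O-:9].c1coc([C:5]#[CH:6])n1`

The ring in which the bonds change holds five atoms, C3, S4, O9, C6 and C5, and all of them carry their labels in `C[C:3](C)=[S+:4][O-:9].c1coc([C:5]#[CH:6])n1>>C[C:3]1(C)[S:4][O:9][CH:6]=[C:5]1c1ncco1`. The step drawn here, read from left to right, is a 1,3-dipolar cycloaddition of a sulfine (a thiocarbonyl oxide) to an alkyne.

What can be read off the drawing comes first. C3 bears two methyl groups and is doubly bonded to S4, and S4 carries O9; S4 has a formal positive charge and O9 a formal negative one. C5 bears the oxazole ring, and C6 bears a hydrogen. Between the two molecules, C3-C5 is a new bond and O9-C6 is a new bond. In the same step, C3-S4 drops to a single bond, and C5-C6 goes from a triple bond as drawn to a double bond. The closed ring runs from C3 through S4, O9, C6 and C5 and back to C3.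

That much is drawing, and it carries no energy. What has to be known? How high does the saddle point stand? Does that height stay put when the level of theory changes on the same geometries? What does a continuum medium do to it? And where does the step end?

Before any height can be quoted, its terms have to be fixed: barriers are counted from the separated molecules; unless something else is named they are given in electronic energy, in the gas phase, at ωB97M-V/def2-TZVP//B3LYP-D3(BJ)/def2-SVP. For this saddle point the calculation arrives at a barrier of 19.7 kcal/mol in electronic energy above the separated molecules at ωB97M-V/def2-TZVP//B3LYP-D3(BJ)/def2-SVP in the gas phase.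

A sceptic next asks what the same structures give at other levels. Across the levels at hand, the barrier in electronic energy above the separated molecules in the gas phase, always with the saddle point and the minima on both sides as optimised at B3LYP-D3(BJ)/def2-SVP, comes to 8.8 kcal/mol at B3LYP-D3(BJ)/def2-SVP, 20.4 kcal/mol at M06-2X/def2-TZVP, 16.8 kcal/mol at PBE0-D3(BJ)/def2-TZVP, 13.3 kcal/mol at ωB97X-D/def2-SVP and 19.7 kcal/mol at ωB97M-V/def2-TZVP.

How far does each stand from the level that produced the geometries? Level by level, set against B3LYP-D3(BJ)/def2-SVP, M06-2X/def2-TZVP//B3LYP-D3(BJ)/def2-SVP raises the barrier, counted from the separated molecules, by 11.6 kcal/mol, both in electronic energy in the gas phase. Next, set against B3LYP-D3(BJ)/def2-SVP, PBE0-D3(BJ)/def2-TZVP//B3LYP-D3(BJ)/def2-SVP raises the barrier, counted from the separated molecules, by 8.0 kcal/mol, both in electronic energy in the gas phase. Then, set against B3LYP-D3(BJ)/def2-SVP, ωB97X-D/def2-SVP//B3LYP-D3(BJ)/def2-SVP raises the barrier, counted from the separated molecules, by 4.5 kcal/mol, both in electronic energy in the gas phase.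

The medium remains to be examined. Two solvents are at hand, each under two continuum models. For the first solvent, going from the gas phase to a conductor-like polarizable continuum model of acetonitrile at B3LYP-D3(BJ)/def2-SVP, in electronic energy, raises the barrier, counted from the separated molecules, by 5.5 kcal/mol, and going from the gas phase to the SMD (solvation model based on density) continuum model of acetonitrile at B3LYP-D3(BJ)/def2-SVP, in electronic energy, raises the barrier, counted from the separated molecules, by 4.7 kcal/mol. For the second, going from the gas phase to a conductor-like polarizable continuum model of toluene at B3LYP-D3(BJ)/def2-SVP, in electronic energy, raises the barrier, counted from the separated molecules, by 2.9 kcal/mol, and going from the gas phase to the SMD (solvation model based on density) continuum model of toluene at B3LYP-D3(BJ)/def2-SVP, in electronic energy, raises the barrier, counted from the separated molecules, by 2.3 kcal/mol.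

Where, then, does the step lead? The step shows a reaction energy of -55.6 kcal/mol in electronic energy between the minima at the two ends of the path at B3LYP-D3(BJ)/def2-SVP in the gas phase. It also shows a reaction energy of -46.8 kcal/mol in electronic energy between the minima at the two ends of the path at ωB97M-V/def2-TZVP//B3LYP-D3(BJ)/def2-SVP in the gas phase.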